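`[H]/N=[C:5]1/[C:9](N)=[CH:3]N[C:8]1=C`

The forecaster reasoned that this step is a carbon shift across a ring, with C8 as the migrating atom. The structures show what is meant. In the reactant `[H]/N=[C:5]1/[C:9](N)=[CH:3]N[C:8]1=C` a five-membered ring holds C5, C9, C3, the ring nitrogen and C8. C8 bears an exocyclic methylene group, C5 an exocyclic imine and C9 an amino group. In the product `C=[C:8]1N[CH:3]1[C:9](N)=[C:5]=N` the ring has three members: C8, the ring nitrogen and C3. C8-C3 forms and C5-C8 breaks. The ring nitrogen is bonded to C8 and to C3 on both sides of the arrow, C9-C3 drops from a double to a single bond, and C5, no longer in a ring, stands between two double bonds as drawn. The four reacting atoms C8, C3, C9 and C5 make up a ring of four atoms at the transition state.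

The forecaster argued that both new features of the product would be costly. It reasoned that a small ring with an exocyclic double bond should be poor in energy, and that the cumulated unit at C5 should be poorer than the conjugated arrangement it replaces. The forecaster thought that the amino group on C9 and the lone pair of the ring nitrogen would help somewhat, but it judged that neither could make up for the conjugation given up. The forecaster concluded that the transition state should look like the product. The forecaster pictured C8 already close to C3 there, with the new bond expected to be still somewhat beyond a normal single bond. The old bond from C5 to C8 was expected to be well stretched. For the barrier the forecaster reasoned that a carbon shift of this forbidden-looking type in a small ring should be hard to bring about, and it guessed a height on that ground.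

Now the calculation. As to the course of the reaction, the path runs in one stage. The saddle point has a single imaginary frequency of 667i cm-1. Its geometry shows 1.63 Å for C8-C3 and 1.96 Å for C5-C8 at the transition state. For reference, the calculation gives a C5-C8 distance of 1.51 Å at the reactant end of the path and a C8-C3 distance of 1.45 Å at the product end of the path.

Distances say where the atoms are, and bond orders say how the electrons are shared. Here by bond order is meant the Wiberg bond order in the IAO basis, by charge the IAO charge, at B3LYP-D3(BJ)/def2-SVP. The calculation gives C8-C3 with a bond order of 0.68 at the transition state and C5-C8 with a bond order of 0.44. The two bonds of the four-atom ring that stay in place are described by C5-C9 with a bond order of 1.34 and C9-C3 with a bond order of 1.16. On the measure of progress, the two forming and breaking bonds have made 63% of their change in bond order on average.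

The remaining question is the height of the climb. For the energies, barriers are counted from the minimum at the reactant end of the path; unless something else is named they are given in electronic energy, in the gas phase, at ωB97M-V/def2-TZVP//B3LYP-D3(BJ)/def2-SVP. The calculation gives a 92.7 kcal/mol barrier in electronic energy above the minimum at the reactant end of the path at ωB97M-V/def2-TZVP//B3LYP-D3(BJ)/def2-SVP in the gas phase. For the step as a whole it gives a reaction energy of 54.5 kcal/mol in electronic energy between the minima at the two ends of the path at ωB97M-V/def2-TZVP//B3LYP-D3(BJ)/def2-SVP in the gas phase.

The verdicts come item by item. On the place of the saddle point along the path: the blind forecast that the transition state would be late holds: the transition state is late. On the new bond: the blind forecast of 1.95 Å for C8-C3 at the transition state came out 0.32 Å too long. On the old bond: the forecast of 2.15 Å for C5-C8 came out 0.19 Å too long. On the energy: the blind forecast of 55.0 kcal/mol for the barrier in electronic energy above the minimum at the reactant end of the path at ωB97M-V/def2-TZVP//B3LYP-D3(BJ)/def2-SVP in the gas phase came out 37.7 kcal/mol too low.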